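Two bonds have to be made in `C/[CH:8]=[S+:9]/[O-:6].C[C:3]#[C:4]C>>C[C@@H:8]1[S:9][O:6][C:4](C)=[C:3]1C`: C8-C3 and O6-C4, and you can read both straight off the labels. The step drawn here, read from left to right, is a 1,3-dipolar cycloaddition of a sulfine (a thiocarbonyl oxide) to an alkyne. What has to give way on the other side? As drawn, nothing is cut outright. C8-S9 drops to a single bond, and C3-C4, a triple bond in the alkyne `CC#CC`, ends as the double bond of the product. S9-O6 is drawn as a single bond on both sides of the arrow.

Now take each partner in turn. What is the sulfine `C/[CH:8]=[S+:9]/[O-:6]`? Its carbon, C8, is doubly bonded to S9 and carries one methyl group and one hydrogen. S9 carries O6 and has no other substituent. The formal charges sit on these two atoms: a positive one on S9, a negative one on O6. You have a chain of three atoms, C8, S9 and O6. Its two ends, C8 and O6, take up the new bonds, and S9 in the middle gets no new neighbour.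

What does the alkyne `C[C:3]#[C:4]C` bring? It brings two carbons, C3 and C4, joined by the triple bond. Each of them carries one methyl group and neither bears a hydrogen, so the two ends look the same as drawn. Which end goes where? In this drawing C8 joins C3 and O6 joins C4.

Follow the atoms round the product `C[C:4]1=[C:3](C)[C@H:8](C)[S:9][O:6]1`: C8, S9, O6, C4, C3 and back to C8, a ring of five atoms. C3 and C4 keep their methyl groups and are now the two carbons of the ring's double bond. C4 bears O6, and C3 bears C8. C8 now has four different neighbours: its methyl group, its hydrogen, S9 and C3. It is drawn as a stereocentre with one defined configuration. S9 has two neighbours, C8 and O6, and the product carries no formal charges.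

At the saddle point these same reacting atoms form a ring of five atoms. A path has been followed from that saddle point down to both ends. How far have C8-C3 and O6-C4 come at that point, and where does this step stand among its kind?

Energies are electronic, at B3LYP-D3(BJ)/def2-SVP in the gas phase, counted from the complex of the two partners; how far a bond has come means the share made of its change in Wiberg bond order between the path's two ends. This step's barrier is 19.9 kcal/mol and its reaction energy -55.1 kcal/mol. At the saddle point C8-C3 measures 2.22 Å (bond order 0.35) and O6-C4 measures 2.19 Å (bond order 0.27). On the mean the two forming bonds have come 30% of their way at the saddle point; the 405 steps of its class computed alike show a median of 30%, eight of ten between 28% and 31%: this step lies at that median. Up to a reaction energy of -57.5 kcal/mol, their median, these steps make up the more downhill half, with saddle points at a median of 29%; the other half at 30%: within a point of each other: in this class the two halves do not part; this step is of the less downhill half. Its class beside two others computed alike, in the order of their median reaction energies; each gives that median and the median of how far the bonds have come at the saddle points: this step's own class, 405 steps: -57.5 kcal/mol, 30%; 37 steps of the kind a transfer of two hydrogens from formic acid to an imine, drawn as one step: -17.3 kcal/mol, 50%; 152 steps of the kind a [1,5]-sigmatropic shift of a silyl group around a cyclopentadiene ring: +1.4 kcal/mol, 51%. Within 2 points of the median of this step's class: there lie eight of ten or more of its steps, and so much a next step of the class has to allow for. The def2-SVP basis is too small for the bonds of oxidised sulfur. This step's barrier is better taken from ωB97M-V/def2-TZVP, which on the same geometries gives 27.1 kcal/mol. For steps of this kind ωB97M-V/def2-TZVP puts the reaction energy about 8 kcal/mol higher than B3LYP-D3(BJ)/def2-SVP does, which would make it about -47 kcal/mol for this step. At ωB97M-V/def2-TZVP the median reaction energy for this step's class would be about -50 kcal/mol in place of -57.5 kcal/mol.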